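`CCC(=O)[C:8](COC/[CH:7]=[CH:4]/[CH:9]=[CH2:5])=[CH2:2]`

Question: what changes, atom by atom, between the two structures of this step, and what does the calculation give for it?

On C8 of the open-chain reactant `CCC(=O)[C:8](COC/[CH:7]=[CH:4]/[CH:9]=[CH2:5])=[CH2:2]` sit the carbonyl carbon of an ethyl ketone and a methylene group bound to the ether oxygen, and the product is `CCC(=O)[C@@:8]12COC[C@@H:7]1[CH:4]=[CH:9][CH2:5][CH2:2]2`. The step drawn here, read from left to right, is an intramolecular Diels-Alder reaction.

In the reactant, C5 and C2 are both methylene ends: C5 closes the diene C5, C9, C4, C7, and C2 is the outer carbon of the double bond C2-C8. C7 bears one hydrogen and a second methylene group on the same oxygen, which puts a chain of three atoms between C7 and C8. C8 bears no hydrogen. On the product side, C5-C2 and C7-C8 are the two new bonds, and no pair of bonded atoms comes apart. C5-C9, C4-C7 and C2-C8 each drop to a single bond, and C9-C4 rises to a double bond. The product holds two rings that share C7-C8: a six-membered ring of C7, C4, C9, C5, C2 and C8, all carbon, and a five-membered ring of C7, C8, the two methylene carbons and the oxygen.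

Reaction energies are differences between the reactant and the product, each at its lowest located minimum; the comparison is of electronic energies in the gas phase; the geometries come from B3LYP-D3(BJ)/def2-SVP and stay the same at both levels. This step's reaction energy is -28.4 kcal/mol at B3LYP/def2-SVP and -33.7 kcal/mol at B3LYP-D3(BJ)/def2-SVP; the shift is -5.3 kcal/mol. Among the 360 steps counted for this class, the shift has a median of -5.7 kcal/mol, eight of ten from -7.7 kcal/mol to -2.5 kcal/mol; among those counted, this step lies inside that span. On a further step of the class, take 5.7 kcal/mol off its reaction energy at B3LYP/def2-SVP to estimate the one at B3LYP-D3(BJ)/def2-SVP, with a margin of 3.2 kcal/mol, as far as that span reaches from the median; it is the shift's spread that the margin measures: how near either level comes to the true value is another matter. Worked on this step, -28.4 kcal/mol less 5.7 kcal/mol makes -34.1 kcal/mol; at B3LYP-D3(BJ)/def2-SVP the calculation gives -33.7 kcal/mol, a gap of 0.4 kcal/mol, inside the margin.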